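`C[C:8]#[CH:1].C1CC1[S:5][OH:2]>>C/[CH:8]=[CH:1]/[S@:5](C1CC1)=[O:2]`

`C[C:8]#[CH:1].COC(=O)C[S:5][OH:2]>>COC(=O)C[S@:5](/[CH:1]=[CH:8]/C)=[O:2]`

Read from left to right, both reactions drawn here are of one class: each is a syn addition of a sulfenic acid to an alkyne over five centres, giving the vinyl sulfoxide.

What stays the same in the cyclopropyl member and the (methoxycarbonyl)methyl member is the alkyne, propyne, and the reacting atoms of the sulfenic acid. In propyne the triple bond joins C1, the terminal carbon with its one hydrogen, to C8, the carbon that carries the methyl group. In the acid, S5 has a single bond to O2, and O2 carries H2. In each reaction two bonds form and one breaks: C8-H2 forms, C1-S5 forms, and O2-H2 breaks. C8-C1 is drawn as a triple bond in the alkyne and as a double bond in the product. The sulfur-oxygen bond remains, drawn single in the acid and double in the product. The one group that is changed stands directly on S5, an atom that takes on a new bond. In the cyclopropyl member it is a ring of three carbons. In the (methoxycarbonyl)methyl member it is a methylene carbon that carries a methyl ester. Each product is a vinyl sulfoxide, in which S5 carries O2, C1 and the varied group, and C1 is double-bonded to C8, which holds the former H2 and the methyl group.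

Two barriers that lie 1.0 kcal/mol or less apart count as too close to call; either member's barrier starts from the separated molecules; every barrier below is computed at B3LYP-D3(BJ)/def2-SVP in the gas phase; each structure is optimised at B3LYP-D3(BJ)/def2-SVP, and the harmonic frequencies are computed on it at the same level; 298.15 K and 1 atm, ideal gas, are the conditions of the free energies; the free energy, unlike the electronic energy, counts that two separate molecules give up free motion to reach one saddle point.

In electronic energy, the cyclopropyl member has a barrier of 11.8 kcal/mol and the (methoxycarbonyl)methyl member one of 13.7 kcal/mol: the cyclopropyl member has the lower barrier, by 1.9 kcal/mol.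

In free energy the calculation gives 21.7 kcal/mol for the cyclopropyl member and 23.8 kcal/mol for the (methoxycarbonyl)methyl member: the two lie 2.1 kcal/mol apart, and the cyclopropyl member has the lower barrier.

With the change of the kind of energy the cyclopropyl member's barrier moves by +9.9 kcal/mol and the (methoxycarbonyl)methyl member's by +10.1 kcal/mol; the gap between the two, counted as the (methoxycarbonyl)methyl member's barrier less the cyclopropyl member's, changes from +1.9 kcal/mol to +2.1 kcal/mol, by 0.2 kcal/mol.

For the 274 pairs counted in this class, which 197 reactions make up, by size, the median move is 10.3 kcal/mol for a barrier and 0.3 kcal/mol for a gap, and eight gaps of ten move by 0.7 kcal/mol or less; of the 119 pairs whose gap is called in electronic energy, the order in free energy is the same in 101, the reverse in none and too close to call in 18; this pair is among those counted.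

When a further pair of the class is taken up, the gap in electronic energy carries over to free energy as it is, within 0.7 kcal/mol in eight cases of ten; the barriers themselves move at least twice as far: 10.3 kcal/mol in the median against 0.3 kcal/mol; how true the harmonic treatment is lies outside these numbers.

Here the gap moves by 0.2 kcal/mol, which is within the allowance of 0.7 kcal/mol; the cyclopropyl member has the lower barrier in electronic energy and in free energy alike: the order holds.

How often such an estimate holds was counted on some computed cases of the class; for further cases it may hold less often.

Outside that comparison, on the same geometries, the more reliable ωB97M-V/def2-TZVP gives electronic barriers of 19.0 kcal/mol for the cyclopropyl member and 19.8 kcal/mol for the (methoxycarbonyl)methyl member. By those values the two barriers are too close to rank. In free energy, by the same corrections as above, they become 28.9 kcal/mol for the cyclopropyl member and 29.9 kcal/mol for the (methoxycarbonyl)methyl member, so there the two barriers are too close to rank.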